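`Br[C:2]([CH:4]=[CH2:6])=[CH2:1].CC(=O)OC[CH:5]=[O:8]`

Study notes, one group swapped. What stays the same in both reactions: the aldehyde partner `CC(=O)OCC=O`, with its acetoxymethyl group, and the four diene carbons C1, C2, C4 and C6. Drawn out for the bromo member, the reaction is `Br[C:2]([CH:4]=[CH2:6])=[CH2:1].CC(=O)OC[CH:5]=[O:8]>>CC(=O)OC[C@@H:5]1[CH2:1][C:2](Br)=[CH:4][CH2:6][O:8]1`.

Reading the drawing: C1-C5 forms and C6-O8 forms, so a six-membered ring closes, with five carbons and one oxygen in it. Along the way C5-O8 drops to a single bond, C4-C6 drops to a single bond, C1-C2 drops to a single bond, and C2-C4 rises to a double bond.

What changes is the group on C2: bromine in the bromo member, `[CH2:6]=[CH:4][C:2](=[CH2:1])Br`, and an acetyl group in the acetyl member, `[CH2:6]=[CH:4][C:2](=[CH2:1])C(C)=O`. C2 takes on no new partner in this reaction. It is the atom next to C1, one end of the new C1-C5 bond, and it stands two bonds from C6. The group stays on C2 in the product, on the ring's double bond.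

Open points. How high is the barrier for each member? What happens at C1, the reacting carbon beside the group? Does anything change at C6, C5 and O8, further from it? How far have the two new bonds come, and how evenly? Where does each step end?

The barrier comes first. A note for later reading: energies are given in electronic energy at ωB97M-V/def2-TZVP//B3LYP-D3(BJ)/def2-SVP in the gas phase and a barrier is counted from the separated molecules, unless something else is named. With the group swapped on C2, from the bromo member to the acetyl member the barrier in electronic energy above the separated molecules at ωB97M-V/def2-TZVP//B3LYP-D3(BJ)/def2-SVP in the gas phase goes down by 2.1 kcal/mol, from 24.6 kcal/mol to 22.5 kcal/mol.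

Now the transition states, one member beside the other. For the shape, the bromo member has an exo transition state with six reacting atoms in its ring, and the acetyl member has an exo transition state with six reacting atoms in its ring. For the quantities at these points, the definition: charges are IAO charges and bond orders are Wiberg bond orders in the IAO basis, at B3LYP-D3(BJ)/def2-SVP.

The bond to take up now is C1-C5. Its C1 end sits beside the changed group. On C1, the charge on C1 at the transition state of the acetyl member, -0.27 e, is more positive than that at the transition state of the bromo member, -0.31 e.

Then C6-O8, at the other end of the diene, and the aldehyde atoms C5 and O8, along with the progress of the two new bonds and how evenly they go. The two members are about the same in the mean share of their change in bond order that the two forming bonds have made, the charge on C6, the charge on C5, the charge on O8 and the synchronicity, all at the transition state.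

Where does each step end, with the ring closed? The reaction energy in electronic energy between the separate, relaxed molecules of the two sides at ωB97M-V/def2-TZVP//B3LYP-D3(BJ)/def2-SVP in the gas phase for the bromo member, -29.3 kcal/mol, is higher than that for the acetyl member, -33.9 kcal/mol.

A last pair of barriers to set beside the swap above: the barrier in electronic energy above the separated molecules at B3LYP-D3(BJ)/def2-SVP in the gas phase for the bromo member, 18.5 kcal/mol, is higher than that for the acetyl member, 16.5 kcal/mol.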